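Study note, read straight off the drawing, groups at the reacting atoms first: `FC(F)(F)[C:5]#[N+:8][O-:2].C[C:3](c1ncco1)=[O:6]>>C[C@:3]1(c2ncco2)[O:2][N:8]=[C:5](C(F)(F)F)[O:6]1`.

As drawn, from left to right, this step is a 1,3-dipolar cycloaddition of a nitrile oxide to a carbonyl group.

The nitrile oxide is `[O-:2][N+:8]#[C:5]C(F)(F)F`: a trifluoromethyl group on C5, C5 joined by a triple bond to N8, and N8 joined by a single bond to O2. Formal charges sit on that chain, plus on N8 and minus on O2. The carbonyl partner is `C[C:3](=[O:6])c1ncco1`, a ketone. Its carbonyl carbon C3 carries a methyl group and an oxazole ring, attached through the ring carbon that lies between the ring oxygen and the ring nitrogen. O6 is the carbonyl oxygen, double-bonded to C3.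

The product is `C[C@:3]1(c2ncco2)[O:2][N:8]=[C:5](C(F)(F)F)[O:6]1`. Its new ring has five members: C3, O2, N8, C5 and O6, in that order round the ring. New on the product side are C5-O6, from the carbon end of the nitrile oxide to the carbonyl oxygen, and O2-C3, from its oxygen end to the carbonyl carbon. C5-N8 is drawn triple on the left and double on the right. O6-C3 drops to a single bond. The formal charges on N8 and O2 are gone on the product side. C3 now holds four different groups, namely methyl, the oxazole ring, O2 and O6, and the product is drawn with one configuration at that centre. The oxazole ring stands outside the new ring, as a substituent on C3.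

A reaction energy is the difference between the separate, relaxed molecules of the two sides; the comparison is of electronic energies in the gas phase; the geometries come from B3LYP-D3(BJ)/def2-SVP and stay the same at both levels.

This step's reaction energy reads -30.5 kcal/mol at B3LYP-D3(BJ)/def2-SVP and -26.6 kcal/mol at B3LYP-D3(BJ)/def2-TZVP; the shift is +3.9 kcal/mol.

Within the class, over 73 counted steps, the median shift is +3.9 kcal/mol and eight of ten fall between +2.8 kcal/mol and +4.9 kcal/mol; this step, one of those counted, lies inside that span.

For a further step in this class, add 3.9 kcal/mol to the value at B3LYP-D3(BJ)/def2-SVP, and the result estimates that step's reaction energy at B3LYP-D3(BJ)/def2-TZVP, with a margin of 1.1 kcal/mol, as far as that span reaches from the median; that margin is on the change of level alone.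

On this step -30.5 kcal/mol plus 3.9 kcal/mol gives -26.6 kcal/mol, which is the value computed at B3LYP-D3(BJ)/def2-TZVP to the tenth. This step's reaction energy is better taken from ωB97M-V/def2-TZVP, which on the same geometries gives -39.5 kcal/mol.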